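Notes to self on what "the barrier" means for this one, starting from the drawing: `Cc1ccc([N+:6](=[CH2:3])[C-:1](C#N)[C:5](C)=[O:4])cc1>>Cc1ccc([N:6]2[CH2:3][O:4][C:5](C)=[C:1]2C#N)cc1`. On the left, N6 has a positive formal charge and three partners: a para-tolyl ring, the methylene end C3 joined to it by a double bond, and C1. C1 has the negative formal charge and bears the cyano group and the acetyl group. The acetyl carbon is C5, which holds a methyl group and the carbonyl oxygen O4. So the methylene carbon and the carbonyl oxygen are the two ends that have to meet.

On the right, C3-O4 is the new bond. N6-C3 drops to a single bond, C5-O4 drops to a single bond and C1-C5 rises to a double bond. The drawn product has a five-membered ring with one nitrogen and one oxygen in it, and both formal charges are gone. The methyl group stays on C5, the cyano group on C1 and the tolyl ring on N6.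

The step drawn here, read from left to right, is a ring closure of an acyl azomethine ylide to a 4-oxazoline.

How high is the climb to the saddle point of this closure? Is that a single number, or does it move with the level of theory and the medium around the same structures? And where does the step end up?

The convention for everything below: what follows is electronic energy at ωB97M-V/def2-TZVP on geometries from B3LYP-D3(BJ)/def2-SVP in the gas phase, with each barrier counted from the reactant at its lowest located minimum, wherever nothing else is named. Closing the ring takes a barrier of 5.2 kcal/mol at ωB97M-V/def2-TZVP//B3LYP-D3(BJ)/def2-SVP in the gas phase, in electronic energy, above the reactant at its lowest located minimum.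

Now keep the structures and swap the method. Side by side, the barrier in electronic energy above the reactant at its lowest located minimum in the gas phase, always with the saddle point and the minima on both sides as optimised at B3LYP-D3(BJ)/def2-SVP, comes to 6.6 kcal/mol at B3LYP-D3(BJ)/def2-SVP, 7.3 kcal/mol at M06-2X/def2-TZVP, 5.0 kcal/mol at PBE0-D3(BJ)/def2-TZVP and 5.2 kcal/mol at ωB97M-V/def2-TZVP. Two of these are worth holding against the level of the geometry itself. For one of them, in electronic energy in the gas phase, the change from B3LYP-D3(BJ)/def2-SVP to M06-2X/def2-TZVP//B3LYP-D3(BJ)/def2-SVP moves the barrier, counted from the reactant at its lowest located minimum, by 0.7 kcal/mol: the two values count as about the same. For the other, in electronic energy in the gas phase, the change from B3LYP-D3(BJ)/def2-SVP to PBE0-D3(BJ)/def2-TZVP//B3LYP-D3(BJ)/def2-SVP lowers the barrier, counted from the reactant at its lowest located minimum, by 1.6 kcal/mol.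

Last come the continuum media. Acetonitrile comes in with two models. In the one case, at B3LYP-D3(BJ)/def2-SVP, in electronic energy, a conductor-like polarizable continuum model of acetonitrile in place of the gas phase moves the barrier, counted from the reactant at its lowest located minimum, by 0.3 kcal/mol: the two values count as about the same. In the other, at B3LYP-D3(BJ)/def2-SVP, in electronic energy, the SMD (solvation model based on density) continuum model of acetonitrile in place of the gas phase moves the barrier, counted from the reactant at its lowest located minimum, by 0.4 kcal/mol: the two values count as about the same. Toluene gets the same pair of models. With the one, at B3LYP-D3(BJ)/def2-SVP, in electronic energy, a conductor-like polarizable continuum model of toluene in place of the gas phase moves the barrier, counted from the reactant at its lowest located minimum, by 0.1 kcal/mol: the two values count as about the same. With the other, at B3LYP-D3(BJ)/def2-SVP, in electronic energy, the SMD (solvation model based on density) continuum model of toluene in place of the gas phase moves the barrier, counted from the reactant at its lowest located minimum, by 0.3 kcal/mol: the two values count as about the same.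

That leaves where the step leads. The step shows a reaction energy of -7.2 kcal/mol at B3LYP-D3(BJ)/def2-SVP in the gas phase, in electronic energy, between the minima at the two ends of the path. It also shows a reaction energy of -11.8 kcal/mol at ωB97M-V/def2-TZVP//B3LYP-D3(BJ)/def2-SVP in the gas phase, in electronic energy, between the minima at the two ends of the path.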